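`[H]/N=[CH:2]\[N:8]=[C:7](\C)[C:3]#C`

How does this open chain of carbon and nitrogen atoms come apart into two molecules, and what does it cost?

Let us begin with what the drawing itself tells you. C7 carries a methyl group and an alkyne carbon, C3, and it is joined by a double bond to N8. N8 is joined by a single bond to C2. C2 carries one hydrogen and a double bond to a second nitrogen, and that nitrogen bears a hydrogen of its own. The reaction as drawn is `[H]/N=[CH:2]\[N:8]=[C:7](\C)[C:3]#C>>C[C:7]#[N:8].[H]/N=[CH:2]\[C:3]#C`.

Now compare the two sides, atom by atom. The alkyne carbon C3 has left C7 and stands on C2, so C2-C3 forms and C7-C3 breaks. C2-N8 breaks as well. A molecule made of the methyl group, C7 and N8 is set free. C7 and N8 are drawn with a double bond on the left and a triple bond on the right. At the transition state the reacting atoms C2, C3, C7 and N8 form a ring of four atoms.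

From these structures alone one would expect a high barrier. The forecaster reasoned that a passage through a ring of four atoms would be awkward, so the climb should be steep. The forecaster reasoned that two bonds must be well broken before the nitrile can form, so the transition state should be central. The forecaster expected C2-N8 to lengthen first. C7-C3 was expected to lag and to complete only as the triple bond tightens. The forecaster concluded that these motions would stay coupled, so the path should run in one stage.

Now let us turn to the calculation. What follows is electronic energy at B3LYP-D3(BJ)/def2-SVP in the gas phase wherever nothing else is named, with each barrier counted from the minimum at the reactant end of the path. The charges are IAO charges and the bond orders are of Wiberg's kind, in the IAO basis.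

Watch C2-C3, C7-C3 and C2-N8 along the path: at 1% of the stretch of the path in which the bonds change the electronic energy at B3LYP-D3(BJ)/def2-SVP in the gas phase is 20.9 kcal/mol above the minimum at the reactant end of the path, with C2-C3 at 2.26 Å (bond order 0.05), C7-C3 at 1.44 Å (1.07), C2-N8 at 1.50 Å (0.97).

Where does the transition state lie? The transition state comes at 48% of the stretch of the path in which the bonds change. The blind forecast that the transition state would be central holds: judged by how far the bond changes have come at the transition state, 50% on average (under 40% early, over 60% late), the transition state is central; the per cent of the stretch says where it lies on the way, which is another measure.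

How high is the saddle? The climb comes out as a barrier of 94.9 kcal/mol in electronic energy above the minimum at the reactant end of the path at ωB97M-V/def2-TZVP//B3LYP-D3(BJ)/def2-SVP in the gas phase. Beside it stands a barrier of 91.2 kcal/mol in electronic energy above the minimum at the reactant end of the path at B3LYP-D3(BJ)/def2-SVP in the gas phase. The blind forecast of 45.0 kcal/mol for the barrier in electronic energy above the minimum at the reactant end of the path at B3LYP-D3(BJ)/def2-SVP in the gas phase was 46.2 kcal/mol too low.

As to the sequence of the bond changes, the blind forecast that C2-N8 would change before C7-C3 along the path has the numbers leaning for it: they put C2-N8 ahead, though not by enough on every measure for a firm call. On the form of the path, the forecast that the path would run in one stage holds: the path runs in one stage.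

Now look once more at C2-C3, C7-C3 and C2-N8: at 49% of the stretch of the path in which the bonds change the electronic energy at B3LYP-D3(BJ)/def2-SVP in the gas phase is 91.1 kcal/mol above the minimum at the reactant end of the path, with C2-C3 at 1.76 Å (bond order 0.58), C7-C3 at 1.68 Å (0.64), C2-N8 at 1.93 Å (0.40).

At 49% of that stretch the path is not yet at its end: the energy there lies 82.8 kcal/mol above the minimum at the product end of the path. The calculation gives a reaction energy of 8.3 kcal/mol in electronic energy between the minima at the two ends of the path at B3LYP-D3(BJ)/def2-SVP in the gas phase.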